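`C=C/[CH:6]=[N+:3](\C)[CH2-:8].C[C:5]#[CH:1]>>C=C[C@@H:6]1[N:3](C)[CH2:8][CH:1]=[C:5]1C`

`C/[N+:3]([CH2-:8])=[CH:6]\C#N.C[C:5]#[CH:1]>>C[N:3]1[CH2:8][CH:1]=[C:5](C)[C@@H:6]1C#N`

The two reactions shown share their class: either one, taken from left to right as drawn, is a 1,3-dipolar cycloaddition of an azomethine ylide to an alkyne.

The single change between the two structures lies on C6, which bears a vinyl group in the vinyl member and a cyano group in the cyano member. The left-hand side of each reaction holds two molecules: the azomethine ylide, with N3 bonded to C6 and C8, and propyne, whose alkyne carbons are C5 and C1. The right-hand side holds one molecule, a five-membered ring of N3, C8, C1, C5 and C6. In both members, the new bonds are C6-C5 and C8-C1. The C5-C1 triple bond drops to a double bond, the C6-N3 double bond drops to a single bond, and the formal charges drawn on N3 and C8 are gone. On each side, the changed group stands directly on C6, an atom whose bonds change.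

Reactants and products keep their gas-phase structures, and the solvent model is applied to these in a single-point calculation; both reaction energies are defined alike: the difference between the separate, relaxed molecules of the two sides, with the left-hand side subtracted; what is compared throughout is the electronic reaction energy at B3LYP-D3(BJ)/def2-SVP; a difference of 1.0 kcal/mol or less is too close to call; above that, the lower reaction energy is the more negative or less positive one.

The vinyl member has a reaction energy of -77.0 kcal/mol in the gas phase, the cyano member one of -72.6 kcal/mol; the difference comes to 4.4 kcal/mol, and the lower value belongs to the vinyl member.

In a conductor-like polarizable continuum model of toluene the vinyl member shows a reaction energy of -74.1 kcal/mol, the cyano member one of -69.2 kcal/mol: a difference of 4.9 kcal/mol, and the vinyl member lies lower.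

Subtracting the vinyl member's reaction energy from the cyano member's gives the energy of a formal exchange: the cyano member's reaction forwards, the vinyl member's backwards.

Putting the conductor-like model of toluene in place of the gas phase shifts the vinyl member's reaction energy by +2.9 kcal/mol and the cyano member's by +3.4 kcal/mol: the difference goes from +4.4 kcal/mol to +4.9 kcal/mol, a change of 0.5 kcal/mol.

The count for this class covers 545 pairs built from 374 reactions: a pair's difference changes by a median of 0.4 kcal/mol, against 2.3 kcal/mol for a reaction energy alone, both as sizes; in eight pairs out of ten the change is 0.8 kcal/mol or less; a lower member can be named in the gas phase in 468 pairs: in the conductor-like model of toluene the same member is lower in 462, the other in none, and the call is too close in 6; this pair was itself counted.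

On a further pair from this class, take the difference in the conductor-like model of toluene to be its value in the gas phase: within 0.8 kcal/mol of that value eight times out of ten; the lower member stays the lower in 462 of 468 pairs that can be ranked; for a single reaction energy the median shift is 2.3 kcal/mol, two times the difference's 0.4 kcal/mol or more; whether the continuum model is right in itself, these counts do not say.

For this pair the rule is off by 0.5 kcal/mol, a miss within the 0.8 kcal/mol that covers eight pairs in ten; and the vinyl member keeps the lower reaction energy from the gas phase to the conductor-like model of toluene.

How often such an estimate holds was counted on some computed cases of the class; for further cases it may hold less often.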